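In `COC(=O)C[C:2]#[N+:1][S-:5].c1cc([CH:8]=[CH2:4])co1>>COC(=O)C[C:2]1=[N:1][S:5][CH2:4][C@@H:8]1c1ccoc1`, the bonds to be made are C2-C8 and S5-C4; C8-C4 drops to a single bond, and C2-N1, a triple bond as drawn on the left, stands as a double bond on the right.

The step drawn here, read from left to right, is a 1,3-dipolar cycloaddition of a nitrile sulfide to an alkene.

Which molecule brings C2, N1 and S5? It is `COC(=O)C[C:2]#[N+:1][S-:5]`, a chain in which C2 is triple-bonded to N1 and N1 is bonded to S5. N1 carries the formal positive charge and S5 the formal negative charge. A methylene group links C2 to the carbonyl carbon of a methyl ester.

Which molecule brings C8 and C4? It is `[CH2:4]=[CH:8]c1ccoc1`, a furan with a vinyl group on one ring carbon. That ring carbon is separated from the ring oxygen by one further ring carbon. C8 is the inner vinyl carbon, bonded to the furan ring and carrying one hydrogen, and C4 is the terminal methylene end.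

What is the product? It is `COC(=O)CC1=NSC[C@@H]1c1ccoc1`, which holds a five-membered ring of sulfur, nitrogen and three carbons, with sulfur and nitrogen as neighbours. Its drawing shows no formal charges.

Which atoms flank the new ring's carbons? C8 bears the furan ring and stands between C2 and C4, and C4 stands between C8 and S5. C2 bears the methylene group of the ester side chain. C8 is drawn with a defined configuration, and it is the one stereocentre of the product; neither starting molecule has a stereocentre.

All energies are electronic energies in the gas phase; the geometries come from B3LYP-D3(BJ)/def2-SVP and stay the same at both levels; reaction energies are differences between the separate, relaxed molecules of the two sides. This step's reaction energy reads -45.6 kcal/mol at B3LYP-D3(BJ)/def2-SVP and -53.4 kcal/mol at ωB97M-V/def2-TZVP: the reaction energy shifts by -7.8 kcal/mol. Over 792 counted steps of this class, the median shift is -7.6 kcal/mol, with eight of ten between -9.4 kcal/mol and -6.3 kcal/mol; this step, one of those counted, lies inside that span. For a further step of this class, the reaction energy at ωB97M-V/def2-TZVP is estimated as the one at B3LYP-D3(BJ)/def2-SVP less 7.6 kcal/mol, give or take 1.8 kcal/mol, as far as that span reaches from the median; what the margin covers is the shift's spread among the counted steps, not the error of either level. Worked on this step, -45.6 kcal/mol less 7.6 kcal/mol makes -53.2 kcal/mol; the value computed at ωB97M-V/def2-TZVP is -53.4 kcal/mol; 0.2 kcal/mol apart, inside the margin.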